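Notes to self on the nitrile oxide plus chloroquinone addition, forecast against calculation.

On seeing the structures, the forecaster thought of a cycloaddition in which both new bonds close in a single event. It reasoned that no bond is cleaved outright, so the barrier would be set by the bending of the two molecules and by the match of their frontier orbitals. The forecaster judged the quinone strongly electron-poor, since two carbonyl groups flank the reacting double bond and a chlorine sits on one of its carbons. The dipole was expected to attack through its carbon end, which the forecaster mistook for the nucleophilic end; in a nitrile oxide the nucleophilic end is the oxygen. From that supposed bias the forecaster inferred that the carbon-carbon contact should be the tighter of the two at the saddle point, and that the oxygen-carbon contact should be noticeably longer. The vinyl group was thought to extend the conjugation of the dipole and should make it slightly more reactive. The forecaster assumed that the quinone would pay only a moderate distortion cost. It reasoned that such dipoles should add readily to an alkene of this kind, but that the linear dipole would still need a fair amount of bending. The barrier was expected to reflect both of these. The saddle point itself should then come early, with both new bonds still long.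

Now the bookkeeping from the drawn structures. The whole reaction is `C=C[C:1]#[N+:8][O-:9].O=C1C=CC(=O)[CH:4]=[C:7]1Cl>>C=C[C:1]1=[N:8][O:9][C@H:4]2C(=O)C=CC(=O)[C@@:7]12Cl`. For names, partner A is `C=C[C:1]#[N+:8][O-:9]`, which bears C1, N8 and O9, and partner B is `O=C1C=CC(=O)[C:7](Cl)=[CH:4]1`, which bears C4 and C7. C1-C7 forms and O9-C4 forms, so a new five-membered ring is fused onto the six-membered quinone ring. In the drawing C1-N8 drops to a double bond and C7-C4 drops to a single bond. The reacting atoms C1, N8, O9, C4 and C7 form a ring of five atoms at the saddle point.

Geometry comes next. As for the course of the reaction, the path runs in one stage, and the saddle point has a single imaginary frequency of 428i cm-1. The optimised structure shows C1-C7 at 2.13 Å at the transition state. The forecast of 2.20 Å for C1-C7 came out 0.07 Å too long, which counts as a hit. For reference, the finished bond has C1-C7 at 1.53 Å at the product end of the path. The other contact appears with O9-C4 at 2.18 Å at the transition state. On that distance, the forecast of 2.45 Å for O9-C4 came out 0.27 Å too long. In the isoxazoline end point the calculation finds O9-C4 at 1.46 Å at the product end of the path.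

How far along are the bonds? A convention is needed for this: bond orders are Wiberg bond orders in the IAO basis and charges are IAO charges, at B3LYP-D3(BJ)/def2-SVP. By that count, C1-C7 has made 36% of its change in bond order at the transition state, and O9-C4 has made 30% of its change in bond order. Averaged, the two forming bonds have made 33% of their change in bond order on average. Regarding the position of the saddle point, the blind forecast that the transition state would be early holds: this is an early transition state.

Orbitals and charge flow, for my own orientation. On the frontier gaps, the gap from the HOMO of partner A to the LUMO of partner B at B3LYP-D3(BJ)/def2-SVP, 2.9 eV, is smaller than the gap from the HOMO of partner B to the LUMO of partner A at B3LYP-D3(BJ)/def2-SVP, 6.2 eV. Between the fragments, partner A has given up 0.08 e of charge at the transition state.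

Energies now, with the convention stated once: barriers are counted from the complex of the two partners; unless something else is named they are given in electronic energy, in the gas phase, at ωB97M-V/def2-TZVP//B3LYP-D3(BJ)/def2-SVP. Splitting the climb into parts, the 22.5 kcal/mol of electronic energy to distort partner A, the 7.8 kcal/mol of electronic energy to distort partner B and the electronic interaction energy of -23.2 kcal/mol between them add up to the barrier of 7.1 kcal/mol in electronic energy above the separated molecules at B3LYP-D3(BJ)/def2-SVP in the gas phase. The product side lies at a -29.3 kcal/mol reaction energy in electronic energy between the minima at the two ends of the path at ωB97M-V/def2-TZVP//B3LYP-D3(BJ)/def2-SVP in the gas phase. Finally the quantity I care about, where the computed result is a barrier of 19.4 kcal/mol in electronic energy above the complex of the two partners at ωB97M-V/def2-TZVP//B3LYP-D3(BJ)/def2-SVP in the gas phase. The blind forecast of 12.0 kcal/mol for the barrier in electronic energy above the complex of the two partners at ωB97M-V/def2-TZVP//B3LYP-D3(BJ)/def2-SVP in the gas phase came out 7.4 kcal/mol too low.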